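A forecaster shown only the structures, the bonds that change, the level and the medium could see the drawn reaction and none of the computed numbers: `c1c(Cl)sc(c1)C(=O)/C=C/c1[c:9](nc2c(c1)cccc2C)[Cl:4].c1c[n-:6]cc1>>c1ccc[n:6]1-[c:9]1c(cc2c(n1)c(C)ccc2)/C=C/C(c1ccc(s1)Cl)=O.[Cl-:4]`. The step is an attack by an anionic nucleophile on a halogen-bearing aromatic carbon. In the substrate, C9 belongs to a six-membered ring fused to a second six-membered ring. It is bonded to Cl4, to a ring nitrogen and to the ring carbon that bears the enone chain. That chain runs through a carbon-carbon double bond and a carbonyl group to a chlorinated thiophene ring. The pyrrolide is a five-membered ring with a formal negative charge on N6. C9-N6 forms and C9-Cl4 breaks, and chloride appears as the second product.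

The forecaster reasoned that C9 should be strongly activated. It argued that the adjacent ring nitrogen could take up negative charge, and that the enone could spread that charge onto its carbonyl oxygen. The forecaster judged the pyrrolide to be a soft nucleophile with its charge shared around its ring. A partly tetrahedral C9 should also cost the attacked ring some of its stabilisation. The pyrrolide would have to give up favourable contacts with the substrate in order to attack. The forecaster concluded that a real barrier should remain. The forecaster pictured addition as dominating the transition state. It expected C9-N6 there to be longer than the final bond and short of a van der Waals contact, and it expected C9-Cl4 to be stretched beyond its length in the reactant at an early stage of departure.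

The energies come next. Gas-phase electronic energy is meant, measured from the two partners' complex, unless noted. A neural network potential named OrbMol v2 provided the energies and coordinates. For this step the calculation finds a 7.5 kcal/mol barrier. The blind forecast of 11.0 kcal/mol for the barrier proved 3.5 kcal/mol too high. The step also carries a -36.4 kcal/mol reaction energy between the two end minima, where the products lie together as one complex. The barrier is that of one starting conformer.

Now the two bonds at the saddle point. GFN2-xTB yielded the Wiberg bond orders and the charges. The saddle point shows a C9-N6 bond order of 0.36 at the saddle point beside a C9-Cl4 bond order of 0.90. For the new bond to N6, the product has C9-N6 measuring 1.41 Å in the path's last minimum, and the saddle point has C9-N6 measuring 2.07 Å at the saddle. The forecast of 1.90 Å for C9-N6 lay 0.17 Å too short. On the chloride side, the reactant shows C9-Cl4 at 1.74 Å at the path's start, and the saddle point shows C9-Cl4 of length 1.79 Å at the saddle. The forecast of 1.98 Å for C9-Cl4 lay 0.19 Å too long. The potential approximates ωB97M-V in def2-TZVPD. The energy of the saddle point was lowered by three tenths of a kcal/mol, a shift fitted to DFT on related steps.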